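`C[C:1]1(C)N[C:7](N)=[N:2][C:9]1=O`

A: Start with the ring of four reacting atoms at the saddle point, C1, C9, N2 and C7. Every bond that changes lies among them.

B: Show me the step as a whole.

A: `C[C:1]1(C)N[C:7](N)=[N:2][C:9]1=O>>C[C:1]1(C)N[C:7]1(N)[N:2]=[C:9]=O`. The reactant `C[C:1]1(C)N[C:7](N)=[N:2][C:9]1=O` is a five-membered ring. In it C1 carries two methyl groups, C9 is the carbonyl carbon, N2 links C9 to C7, and C7 bears the amino group.

B: And what happens to that ring?

A: C1-C9 breaks. C1-C7 forms. C7 and C1 already share the ring nitrogen that carries hydrogen, so a three-membered ring closes in the product `CC1(C)NC1(N)N=C=O`.

B: What about the two bonds at N2?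

A: C7-N2 drops to a single bond. C9-N2 rises to a double bond. C9 keeps its oxygen and is left outside the ring, held by N2 alone.

B: Then the carbonyl carbon lets go of C1 while C7 takes its place. How high is the saddle point for that, and how does the number depend on the level at which it is evaluated?

A: A word on the convention comes before any energy: what follows is electronic energy at B3LYP-D3(BJ)/def2-SVP in the gas phase wherever nothing else is named, with each barrier counted from the minimum at the reactant end of the path. The saddle point and the minima on both sides were optimised there, and every other level is a single point on those geometries.

B: Begin with the geometry's own level.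

A: The climb from the reactant minimum comes out as a barrier of 79.3 kcal/mol in electronic energy above the minimum at the reactant end of the path at B3LYP-D3(BJ)/def2-SVP in the gas phase.

B: And the product end?

A: Across the path the calculation finds a reaction energy in electronic energy between the minima at the two ends of the path at B3LYP-D3(BJ)/def2-SVP in the gas phase that comes to 36.8 kcal/mol.

B: Now the same name with the correction term left off.

A: That single point yields a barrier of 79.1 kcal/mol in electronic energy above the minimum at the reactant end of the path at B3LYP/def2-SVP//B3LYP-D3(BJ)/def2-SVP in the gas phase. As for the difference, going from B3LYP-D3(BJ)/def2-SVP to B3LYP/def2-SVP//B3LYP-D3(BJ)/def2-SVP, in electronic energy in the gas phase, moves the barrier, counted from the minimum at the reactant end of the path, by 0.2 kcal/mol, which counts as about the same. For the two ends there is a reaction energy in electronic energy between the minima at the two ends of the path at B3LYP/def2-SVP//B3LYP-D3(BJ)/def2-SVP in the gas phase that comes to 36.2 kcal/mol.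

B: Next on the list?

A: For the next one the saddle point stands at a barrier of 81.4 kcal/mol in electronic energy above the minimum at the reactant end of the path at M06-2X/def2-TZVP//B3LYP-D3(BJ)/def2-SVP in the gas phase. Set against the starting level, going from B3LYP-D3(BJ)/def2-SVP to M06-2X/def2-TZVP//B3LYP-D3(BJ)/def2-SVP, in electronic energy in the gas phase, raises the barrier, counted from the minimum at the reactant end of the path, by 2.1 kcal/mol. The ends of the path are separated by a reaction energy in electronic energy between the minima at the two ends of the path at M06-2X/def2-TZVP//B3LYP-D3(BJ)/def2-SVP in the gas phase that comes to 34.1 kcal/mol.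

B: One level remains. What does it give for both quantities?

A: Here the computed values are a barrier of 82.3 kcal/mol in electronic energy above the minimum at the reactant end of the path at ωB97M-V/def2-TZVP//B3LYP-D3(BJ)/def2-SVP in the gas phase and a reaction energy in electronic energy between the minima at the two ends of the path at ωB97M-V/def2-TZVP//B3LYP-D3(BJ)/def2-SVP in the gas phase that comes to 37.0 kcal/mol.

B: And its shift against the geometry's own level?

A: Going from B3LYP-D3(BJ)/def2-SVP to ωB97M-V/def2-TZVP//B3LYP-D3(BJ)/def2-SVP, in electronic energy in the gas phase, raises the barrier, counted from the minimum at the reactant end of the path, by 3.0 kcal/mol.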